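`c1cc(/[CH:4]=[CH:2]\[CH2:3][N:9]=[N+:8]=[N-:6])ccn1`

N6-C4 has to be made and N9-C3 has to be broken in `c1cc(/[CH:4]=[CH:2]\[CH2:3][N:9]=[N+:8]=[N-:6])ccn1>>c1cc([C@@H:4]([N:6]=[N+:8]=[N-:9])[CH:2]=[CH2:3])ccn1`. The step drawn here, read from left to right, is a [3,3]-sigmatropic shift of an allylic azide (Winstein rearrangement). The reactant is a pyridine ring with a three-carbon chain on the ring carbon para to the ring nitrogen. That ring carbon is bonded to C4, C4 is joined to C2 by a cis double bond, and C2 is bonded to the methylene carbon C3. Each of C4 and C2 carries one hydrogen. C3 holds the azide through N9, and the three nitrogens run N9, N8, N6, with a formal positive charge on N8 and a formal negative charge on the free end, N6. In the same step C2-C4 drops to a single bond and C3-C2 rises to a double bond. New in the product is C4 as a stereocentre, bearing hydrogen, the pyridine ring, a vinyl group made of C2 and C3, and the azide through N6, whose free end is now N9, with the formal negative charge. Geometries from B3LYP-D3(BJ)/def2-SVP; on them electronic energies in the gas phase, barriers from the reactant at its lowest located minimum. From B3LYP-D3(BJ)/def2-SVP to ωB97M-V/def2-TZVP this step's barrier goes from 26.8 kcal/mol to 28.5 kcal/mol: by +1.7 kcal/mol. Of its class 71 steps are computed alike: for them that move has a median of +2.5 kcal/mol, and eight of ten lie between +2.1 kcal/mol and +3.3 kcal/mol: this step lies under the lower end of that span. In eight of ten or more of these steps the class's median, added to the barrier at B3LYP-D3(BJ)/def2-SVP, gave the barrier at ωB97M-V/def2-TZVP to within 0.8 kcal/mol: on a next step of the class computed alike allow for that much. With nothing added this step's barriers at B3LYP-D3(BJ)/def2-SVP and at ωB97M-V/def2-TZVP lie 1.7 kcal/mol apart; the sum with the median, 29.3 kcal/mol, is 0.8 kcal/mol off, within the allowance; that allowance is the span's longer side from the median: a step can lie beyond the end nearer the median and within the allowance. None of the 71 steps counted is this step.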